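In `CC(C)(C)/[N:8]=[C:7](\C)[O:3][C:4](C)=O>>CC(C)(C)[N:8]([C:4](C)=O)[C:7](C)=[O:3]`, N8-C4 forms and O3-C4 breaks. As drawn, from left to right, this step is a Mumm rearrangement. The reactant is an open chain with no ring, and O3 is its link between two carbons. On one side of O3 stands C7, which carries a methyl group and is doubly bonded to N8; N8 bears a tert-butyl group as its second neighbour. On the other side of O3 stands C4, the carbon of an acetyl group, with a methyl group and a doubly bonded oxygen atom of its own. The product is an imide, again with no ring. N8 is its centre, singly bonded to three carbons: the tert-butyl carbon, C4 and C7. C4 passes from O3 to N8. C7-O3 rises to a double bond, and C7-N8 drops to a single bond. O3 now has C7 as its one neighbour and is the carbonyl oxygen of a new acetyl group built on C7. N8 carries two acetyl groups in the product, one built on C4 and one built on C7, and the reactant's link through O3 is gone. Reaction energies are differences between the reactant and the product, each at its lowest located minimum; only the level of the energy changes: the geometries are those of B3LYP-D3(BJ)/def2-SVP; electronic energies in the gas phase are used throughout. The reaction energy of this step is -9.9 kcal/mol at B3LYP-D3(BJ)/def2-SVP, -7.4 kcal/mol at ωB97M-V/def2-TZVP: a shift of +2.5 kcal/mol. Among the 147 steps counted for this class, the median shift is +2.3 kcal/mol, with eight of ten between +1.5 kcal/mol and +3.1 kcal/mol; this step is among those counted and lies inside that span. For a further step of this class, add 2.3 kcal/mol to the value at B3LYP-D3(BJ)/def2-SVP, and the result estimates its reaction energy at ωB97M-V/def2-TZVP; the margin is 0.8 kcal/mol (how far the span above reaches from its median); that margin is on the change of level alone. On this step: -9.9 kcal/mol plus 2.3 kcal/mol gives -7.6 kcal/mol, against -7.4 kcal/mol at ωB97M-V/def2-TZVP; the difference, 0.2 kcal/mol, is inside the margin.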